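The forecaster thought of a small and fairly reactive dipole on seeing `C=CC[N+:5](=[CH2:2])[O-:7].C1CC([CH:1]=[CH2:9])C1>>C=CC[N:5]1[CH2:2][C@H:1](C2CCC2)[CH2:9][O:7]1`. As drawn, from left to right, this step is a 1,3-dipolar cycloaddition of a nitrone to an alkene. Partner A is `C=CC[N+:5](=[CH2:2])[O-:7]`, which bears C2, N5 and O7, and partner B is `[CH2:9]=[CH:1]C1CCC1`, which bears C1 and C9. C2 carries only hydrogens, N5 carries the allyl group, and C1 carries the cyclobutyl group. The two bonds that form are C2-C1 and O7-C9, and they close a five-membered ring that holds N5. C2-N5 drops to a single bond and C1-C9 drops to a single bond.

How high should the barrier be? The forecaster reasoned that neither partner was strongly polarised, so that frontier-orbital matching should be mediocre. It expected the cyclobutyl group on C1 to press against C2 and to cost energy. The forecaster concluded that these two costs should fix a figure for the climb from the complex of the two partners.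

How long should the forming bonds be at the saddle point? The forecaster mistook C2 for the more nucleophilic end of the dipole, which in a nitrone is the oxygen, and reasoned that C2 was the more polarisable end. It thought that the carbon-carbon bond should therefore form somewhat ahead of the carbon-oxygen bond. It expected the cost at C1 to offset part of that lead. The forecaster concluded that the two lengths should be close, with C2-C1 slightly shorter than O7-C9.

What should the transition state look like? The forecaster expected both forming distances to lie inside van der Waals contact yet clear of product bond lengths. It reasoned that a moderately exothermic step with such distances should have a central transition state.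

Now the calculation, and first the question of how many barriers stand on the way. The path has a single stage, and its saddle point has a single imaginary frequency of 397i cm-1. Of the stretching of the two forming bonds in the imaginary mode, C2-C1 makes up 60%, and of the stretching of the two forming bonds in the imaginary mode, O7-C9 makes up 40%. The reacting atoms form a ring of five atoms at that point, and the arrangement is exo.

What are the lengths there? The optimised structure has C2-C1 measuring 2.14 Å at the transition state. The forecast of 2.20 Å for C2-C1 turned out 0.06 Å too long, which counts as a hit. The second new bond of the ring shows O7-C9 measuring 2.13 Å. The forecast of 2.27 Å for O7-C9 turned out 0.14 Å too long, which counts as a hit. The product has C2-C1 measuring 1.54 Å at the product end of the path and O7-C9 measuring 1.43 Å.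

The next question concerns bonding, and for it charges are IAO charges and bond orders are Wiberg bond orders in the IAO basis, at B3LYP-D3(BJ)/def2-SVP. How far have the bonds come at the saddle point? The new ring bonds show a C2-C1 bond order of 0.41 at the transition state and an O7-C9 bond order of 0.36. The bonds of the old framework show a C2-N5 bond order of 1.35, a C1-C9 bond order of 1.50 and an N5-O7 bond order of 1.22. C2-C1 stands at 42% of its change in bond order, and O7-C9 stands at 38% of its change in bond order. The two forming bonds have made 40% of their change in bond order on average, and the structure has a synchronicity of 0.95 at the transition state. The blind forecast that the transition state would be central does not hold: the saddle point is early.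

What remains is the energy of the step. Unless something else is named, barriers are counted from the complex of the two partners and given in electronic energy, in the gas phase, at ωB97M-V/def2-TZVP//B3LYP-D3(BJ)/def2-SVP. The climb can be split into its parts, beginning with an electronic distortion energy of partner A of 14.6 kcal/mol at B3LYP-D3(BJ)/def2-SVP in the gas phase. Next comes an electronic distortion energy of partner B of 9.1 kcal/mol at B3LYP-D3(BJ)/def2-SVP in the gas phase. Against these two stands an electronic interaction energy of -15.3 kcal/mol between the two distorted partners at the transition state at B3LYP-D3(BJ)/def2-SVP in the gas phase. The 14.6 kcal/mol of electronic energy to distort partner A, the 9.1 kcal/mol of electronic energy to distort partner B and the electronic interaction energy of -15.3 kcal/mol between them add up to the barrier of 8.4 kcal/mol in electronic energy above the separated molecules at B3LYP-D3(BJ)/def2-SVP in the gas phase.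

Over the path from end to end, the calculation gives a reaction energy of -27.9 kcal/mol in electronic energy between the minima at the two ends of the path at ωB97M-V/def2-TZVP//B3LYP-D3(BJ)/def2-SVP in the gas phase. The height that answers the question on the climb is a barrier of 18.7 kcal/mol in electronic energy above the complex of the two partners at ωB97M-V/def2-TZVP//B3LYP-D3(BJ)/def2-SVP in the gas phase. The blind forecast of 19.5 kcal/mol for the barrier in electronic energy above the complex of the two partners at ωB97M-V/def2-TZVP//B3LYP-D3(BJ)/def2-SVP in the gas phase turned out 0.8 kcal/mol too high, which counts as a hit.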